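The groups on and next to the reacting atoms can be read off the drawn reaction `O=c1o[cH:4][cH:9][c:7](C(F)(F)F)[cH:1]1.CS[C:5]#[CH:8]>>CS[C:5]1=[CH:8][C@H:4]2OC(=O)[C@@H:1]1[C:7](C(F)(F)F)=[CH:9]2`. As drawn, from left to right, this step is a Diels-Alder reaction of a 2-pyrone with an alkyne. The pyrone `O=c1o[cH:4][cH:9][c:7](C(F)(F)F)[cH:1]1` is a six-membered ring of five carbons and one oxygen, and its carbonyl carbon stands between the ring oxygen and C1. C1 carries a hydrogen and lies next to that carbonyl carbon. C4 also carries a hydrogen and is bonded directly to the ring oxygen. C7, the neighbour of C1, bears the trifluoromethyl group, and C9, between C7 and C4, carries a hydrogen. The diene is the chain C1, C7, C9, C4, with its two double bonds in the Kekulé drawing at C1-C7 and C9-C4. The alkyne `CS[C:5]#[CH:8]` has a terminal hydrogen on C8, and C5 bears the methylthio group through its sulfur. Two bonds form: C1-C5 joins the carbon beside the carbonyl group to the sulfur-bearing alkyne carbon, and C4-C8 joins the oxygen-bearing ring carbon to the hydrogen-bearing alkyne carbon. In the same step, C1-C7 and C9-C4 each drop to a single bond, C7-C9 rises to a double bond, and C5-C8 drops from a triple to a double bond. The product `CS[C:5]1=[CH:8][C@H:4]2OC(=O)[C@@H:1]1[C:7](C(F)(F)F)=[CH:9]2` contains a new six-membered carbocycle, spanned between C1 and C4 by the ester link of the former pyrone. C1 and C4 are now saturated bridgehead carbons, each with one hydrogen. Electronic energies in the gas phase, barriers from the separated molecules; both levels on geometries from B3LYP-D3(BJ)/def2-SVP. At B3LYP-D3(BJ)/def2-SVP this step's barrier is 15.4 kcal/mol, at B3LYP-D3(BJ)/def2-TZVP 18.3 kcal/mol: a move by +2.9 kcal/mol. That move has a median of +3.7 kcal/mol in its class (163 steps computed alike) and runs from +2.9 kcal/mol to +4.6 kcal/mol in eight of ten: this step lies at the lower edge of that span. A next step of this class computed alike: its barrier at B3LYP-D3(BJ)/def2-SVP plus the class's median, give or take 0.9 kcal/mol, is what to expect at B3LYP-D3(BJ)/def2-TZVP: it held in eight of ten or more of these steps. On this step itself 15.4 kcal/mol with the median added gives 19.1 kcal/mol, 0.8 kcal/mol from the 18.3 kcal/mol at B3LYP-D3(BJ)/def2-TZVP: within that allowance; with nothing added the two barriers lie 2.9 kcal/mol apart; this step is itself among the 163 steps counted.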